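`C[N:2]([C:7](C1CC1)=[O:3])[Si:6](C)(C)C`

Si6-O3 and Si6-N2 are the two bonds to keep in view in `C[N:2]([C:7](C1CC1)=[O:3])[Si:6](C)(C)C>>C/[N:2]=[C:7](\C1CC1)[O:3][Si:6](C)(C)C`. The step drawn here, read from left to right, is a 1,3-shift of a silyl group from nitrogen to oxygen. On the left stands `C[N:2]([C:7](=[O:3])C1CC1)[Si:6](C)(C)C`, an amide: C7 is the carbonyl carbon, double-bonded to O3 and single-bonded to N2. N2 has three partners there, namely C7, Si6 and a methyl group, and it carries no hydrogen. Si6 is the silicon of a trimethylsilyl group, with three methyl groups of its own, and N2 completes its four bonds. C7 also carries a cyclopropyl group, joined through one ring carbon. On the right stands `C/[N:2]=[C:7](/[O:3][Si:6](C)(C)C)C1CC1`, a silyl imidate: the trimethylsilyl group sits on O3, and N2 has C7 and its methyl group as partners. Si6-O3 forms as a new bond, and Si6-N2 is lost. N2-C7 rises to a double bond, and C7-O3 drops to a single bond. N2 and O3 are both bonded to C7 and have no bond to each other on either side. Each side is one neutral molecule with the same atom count. One set of geometries, optimised at B3LYP-D3(BJ)/def2-SVP, serves both levels; the comparison is of electronic energies in the gas phase; a reaction energy is the difference between the reactant and the product, each at its lowest located minimum. This step's reaction energy reads 2.9 kcal/mol at B3LYP/def2-SVP and 4.6 kcal/mol at B3LYP-D3(BJ)/def2-SVP: the reaction energy shifts by +1.7 kcal/mol. Within the class, over 198 counted steps, the same change of level shifts the reaction energy by +1.9 kcal/mol in the median, by +1.0 kcal/mol to +3.6 kcal/mol in eight of ten; among those counted, this step lies inside that span. Given a further step of the class, the reaction energy at B3LYP-D3(BJ)/def2-SVP is estimated as the one at B3LYP/def2-SVP plus 1.9 kcal/mol, usually to within 1.7 kcal/mol (how far that span reaches from its median); what the margin covers is the shift's spread among the counted steps, not the error of either level. Applied to this step, the rule turns 2.9 kcal/mol into 4.8 kcal/mol (plus 1.9 kcal/mol); at B3LYP-D3(BJ)/def2-SVP the calculation gives 4.6 kcal/mol; the difference, 0.2 kcal/mol, is inside the margin.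

How often such an estimate holds was counted on some computed cases of the class; for further cases it may hold less often.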